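`Br[C:1]([CH:8]=[CH2:2])=[CH2:4].COC[C:5](C)=[S:6]`

You want to make C2-C5 and C4-S6, but what has to break to allow that? Read the step as drawn: `Br[C:1]([CH:8]=[CH2:2])=[CH2:4].COC[C:5](C)=[S:6]>>COC[C@:5]1(C)[CH2:2][CH:8]=[C:1](Br)[CH2:4][S:6]1`. As drawn, from left to right, this step is a hetero-Diels-Alder reaction of a diene with a thiocarbonyl compound.

Who are the players? On the left stands the diene `[CH2:2]=[CH:8][C:1](=[CH2:4])Br`, a chain of four carbons running C4, C1, C8, C2. C4 and C2 are methylene ends, C1 carries a bromine atom, and C8 carries one hydrogen. Its partner `COC[C:5](C)=[S:6]` is the thiocarbonyl compound: C5 is doubly bonded to S6 and also carries a methyl group and a methoxymethyl group. On the right you have `COC[C@]1(C)CC=C(Br)CS1`, a six-membered ring with one sulfur atom in it.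

Which bonds are new? C2-C5 forms between a methylene end and the thiocarbonyl carbon, and C4-S6 forms between the other methylene end and the sulfur. What breaks? No pair of bonded atoms comes apart. Instead, C2-C8 drops to a single bond, C1-C4 drops to a single bond, and C5-S6 drops to a single bond, while C8-C1 rises to a double bond. What does C5 hold on the product side? It holds a methyl group, a methoxymethyl group, C2 and S6, and it is drawn as a stereocentre.

The energies are electronic, in the gas phase; one set of geometries, optimised at B3LYP-D3(BJ)/def2-SVP, serves both levels; by reaction energy is meant the difference between the separate, relaxed molecules of the two sides. This step's reaction energy is -32.1 kcal/mol at B3LYP/def2-SVP and -41.8 kcal/mol at B3LYP-D3(BJ)/def2-SVP: a shift of -9.7 kcal/mol. Over 160 counted steps of this class, the median shift is -11.5 kcal/mol, with eight of ten between -14.2 kcal/mol and -7.9 kcal/mol; this step, one of those counted, lies inside that span. As to a further step of the class, its reaction energy at B3LYP/def2-SVP less 11.5 kcal/mol stands for the one at B3LYP-D3(BJ)/def2-SVP, with a margin of 3.6 kcal/mol, that span's farthest reach from its median; the margin is on the shift between the two levels alone, not on how accurate either level is. Applied to this step, the rule turns -32.1 kcal/mol into -43.6 kcal/mol (less 11.5 kcal/mol), where B3LYP-D3(BJ)/def2-SVP gives -41.8 kcal/mol; the difference, 1.8 kcal/mol, is inside the margin; the rule aside, 9.7 kcal/mol separates the value at B3LYP/def2-SVP from the value at B3LYP-D3(BJ)/def2-SVP.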